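The problem as it is set: `O=[CH:6][C@@H:2]1[NH:5][CH2:4]1>>[NH:5]=[CH2:4].O=[C:6]=[CH2:2]`. A formyl group sits on a three-membered ring of two carbons and one nitrogen, and two small molecules stand on the product side. How high is the barrier, and what is the reaction energy? The data set of Grambow, Pattanaik and Green reports no path followed down from this saddle point; it checked that the motion of the imaginary mode fits the bonds that change. The saddle point and the energies at B97-D3/def2-mSVP are the set's: electronic energies in the gas phase, each side as the set optimised it, the molecules of a side together as one complex. Ours, at B3LYP-D3(BJ)/def2-SVP on the set's geometries, are the bond orders (Wiberg, IAO basis), the IAO charges and any energy named at that level.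

I begin with the drawn structures. C2 carries the formyl carbon C6 and is bonded to both other ring atoms, C4 and N5. In the products C2 has neither ring partner. So C2-C4 breaks and C2-N5 breaks. H6 sits on C6 in the reactant and on C2 in the product. So C6-H6 breaks and C2-H6 forms. That makes three bonds that break and one that forms. I commit to that list.

What would one expect for the numbers? The forecaster reasoned that four bond changes with a hydrogen shift between neighbouring carbons should cost a great deal. It thought that a pure functional with a small basis should give a somewhat reduced value. The forecaster pictured H6 bridging the two carbons, so the old bond to it should be lengthened. The forecaster argued that the hydrogen shift needs carbene character at C2, so it expected the ring carbon-carbon bond to be cleaved substantially but incompletely.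

Now the saddle point itself. I ask where H6 sits. The optimised structure has C6-H6 measuring 1.12 Å in the reactant and C6-H6 measuring 1.28 Å at the transition state. The forecast of 1.30 Å for C6-H6 is 0.02 Å longer than the calculated value and counts as a hit. Next I ask about the ring carbon-carbon bond, and I find C2-C4 measuring 1.51 Å in the reactant and C2-C4 measuring 1.97 Å at the transition state. On this distance, the forecast of 1.90 Å for C2-C4 is 0.07 Å shorter than the calculated value and counts as a hit. The other ring bond is my third question: at the transition state, C2-N5 is further along than C2-C4, and C2-N5 has made 80% of its change in bond order at the transition state. As to where the saddle point stands overall, the transition state is central.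

Then the energies. The calculation gives a barrier above the reactant that comes to 67.0 kcal/mol. For the height of the climb, the blind forecast of 85.0 kcal/mol for the barrier lies 18.0 kcal/mol over the calculated value. Between the two sides I read a reaction energy of 6.3 kcal/mol. The way back has a 60.7 kcal/mol reverse barrier above the products' complex.

The answer: a barrier of 67.0 kcal/mol above the reactant at B97-D3/def2-mSVP; a reaction energy of 6.3 kcal/mol at B97-D3/def2-mSVP. A second calculation, at the more reliable ωB97M-V/def2-TZVP//B3LYP-D3(BJ)/def2-SVP, gives this step a forward barrier of 76.5 kcal/mol.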